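Take the alkyne `C#CCC` and slip one oxygen into its side chain, between the methylene and the end methyl: that gives `C#CCOC`. That is the whole change, and it turns the ethyl member into the methoxymethyl member. The partner in both reactions is `[CH2:5]=[N+:4]([O-:8])C(C)(C)C`, with its tert-butyl group on N4.

I read the ethyl case off the drawing: `CC(C)(C)[N+:4](=[CH2:5])[O-:8].CC[C:7]#[CH:3]>>CC[C:7]1=[CH:3][CH2:5][N:4](C(C)(C)C)[O:8]1`. C3 is the end carbon of the alkyne and still carries its hydrogen. C7 is the inner carbon and carries the side chain. Two new bonds form, C5-C3 and O8-C7, and they close a five-membered ring made of O8, C7, C3, C5 and N4. A double bond stays between C3 and C7 in that ring.

The varied group therefore hangs directly on C7, an atom that gains a bond, and the added oxygen stands one carbon away from C7. As a bench chemist I have three questions. Does that oxygen change the height of the barrier? Does anything differ at O8-C7, the new bond on the carbon with the side chain, or at C5-C3, on the other alkyne carbon? And where does each reaction end?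

Energies need a convention: unless the sentence names something else, read every energy as electronic energy at ωB97M-V/def2-TZVP on geometries from B3LYP-D3(BJ)/def2-SVP in the gas phase and every barrier as measured from the separated molecules. For this pair of alkynes, from the methoxymethyl member to the ethyl member the barrier in electronic energy above the separated molecules at ωB97M-V/def2-TZVP//B3LYP-D3(BJ)/def2-SVP in the gas phase goes up by 2.0 kcal/mol, from 10.8 kcal/mol to 12.8 kcal/mol.

Now for the two transition states, looking at O8-C7 and then at C5-C3. One definition is needed here: by bond order is meant the Wiberg bond order in the IAO basis, at B3LYP-D3(BJ)/def2-SVP. Set side by side, the two members are about the same in the C5-C3 distance, the O8-C7 distance, the mean share of their change in bond order that the two forming bonds have made and the synchronicity, all at the transition state. Where do the two structures stand on the path between the starting materials and the ring? In the calculation, the transition state is early in both members.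

Next comes the end of the path. Both products have the closed ring, and in each of them C5-N4 drops to a single bond. For these two products, the reaction energy in electronic energy between the separate, relaxed molecules of the two sides at ωB97M-V/def2-TZVP//B3LYP-D3(BJ)/def2-SVP in the gas phase for the methoxymethyl member, -51.4 kcal/mol, and that for the ethyl member, -51.2 kcal/mol, are about the same.

The same transition states can also be read at the level that produced their geometries. The barrier in electronic energy above the separated molecules at B3LYP-D3(BJ)/def2-SVP in the gas phase for the ethyl member, 7.9 kcal/mol, is higher than that for the methoxymethyl member, 5.8 kcal/mol.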